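In `C=C/[CH:4]=[N+:3](/C)[CH2-:8].CC[C:9]#[CH:2]>>C=C[C@@H:4]1[N:3](C)[CH2:8][CH:2]=[C:9]1CC`, a vinyl group and one hydrogen sit on C4, N3 next to it carries a methyl group, and C8 at the other end is a methylene carbon. On the other molecule, C9 carries an ethyl group and C2 carries one hydrogen. The molecule holding C4, N3 and C8 is an azomethine ylide, with a double bond between C4 and N3, a formal positive charge on N3 and a formal negative charge on C8. Its partner is a terminal alkyne, with a triple bond between C9 and C2. Two bonds form and none breaks: C4-C9 joins the vinyl-bearing carbon to the ethyl-bearing alkyne carbon, and C8-C2 joins the methylene end to the alkyne carbon with the hydrogen. C4-N3 drops to a single bond, and the triple bond C9-C2 becomes a double bond. The product holds a new ring of five atoms, N3, C4, C9, C2 and C8, with C4 now a stereocentre and N3 a neutral amine nitrogen.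

This reaction's class has a card (a summary in numbers, counted over reactions of one class), which rests on 33 reactions of our own computing; each is, as drawn, a 1,3-dipolar cycloaddition of an azomethine ylide to an alkyne; these reactions all pair an azomethine ylide with a terminal alkyne; of each the card counts the path that bonds the substituted carbon of the alkyne to the substituted carbon end of the dipole and takes the dipole in the form with the group on its substituted carbon end trans to its N-methyl group; each holds 8 to 11 non-hydrogen atoms in all. Measured from the separated molecules, every barrier here is an electronic energy at ωB97M-V/def2-TZVP//B3LYP-D3(BJ)/def2-SVP in the gas phase. From -1.0 kcal/mol to 3.8 kcal/mol run the middle eight tenths of the card's barriers; the median of all is 1.0 kcal/mol; where a barrier bears a minus sign the saddle point lies below the separated molecules. Tried on its own members, each left out in turn, the median of the others misses the calculated barrier by 1.9 kcal/mol on the mean; 58% of these estimates lie within two kcal/mol. This reaction's own estimate, made without it, is 0.9 kcal/mol. This reaction's barrier from the calculation itself is 1.8 kcal/mol. That lies inside the span of the card's middle eight tenths. The estimate is 0.9 kcal/mol too low; this miss is smaller than the card's mean error, 1.9 kcal/mol. Of the two forming bonds the card counts, in each reaction, the shorter and the longer; at the saddle point, the shorter forming bond (C8-C2 here): between 2.29 Å and 2.53 Å in eight of ten of the card's reactions, 2.44 Å by the card's estimate, 2.31 Å in the calculation; the longer forming bond (C4-C9 here): between 2.52 Å and 2.72 Å in eight of ten of the card's reactions, 2.60 Å by the card's estimate, 2.65 Å in the calculation.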